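The bonds to make and break can be read off the labels in this reaction: `CC(=O)c1ccc([C@H:6]2[CH:2]=[CH:8][CH2:7][O:9][S@:4]2=O)cc1>>CC(=O)c1ccc(/[CH:6]=[CH:2]/[CH:8]=[CH2:7])cc1.O=[S:4]=[O:9]`. As drawn, from left to right, this step is a retro-hetero-Diels-Alder loss of sulfur dioxide from a sultine to a diene. C6-S4 and C7-O9 are the two bonds that break. The remaining changes fall on bonds already present in the reactant. C6-C2 rises to a double bond. C8-C7 rises to a double bond. C2-C8 drops to a single bond. O9-S4 rises to a double bond.

The reactant is a six-membered ring, and going round it the atoms run C6, C2, C8, C7, O9, S4. C2 and C8 share the ring's double bond and carry one hydrogen each. C7 is a methylene group between C8 and O9. S4 carries a further oxygen outside the ring, unlabelled and doubly bonded. C6 carries one hydrogen and a benzene ring, and an acetyl group stands para to C6 on that benzene ring. C6 and S4 are both drawn as stereocentres with a defined configuration.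

On the product side there are two separate molecules. The diene is an open chain of four carbons, C6, C2, C8 and C7, with the benzene ring on C6 at one end and a methylene end at C7. Its double bond at C6 is drawn trans, with the benzene ring and C8 on opposite sides. The other product is sulfur dioxide, where S4 is doubly bonded to O9 and to the unlabelled oxygen. Neither product has a stereocentre.

The energies are electronic, in the gas phase; each reaction energy is taken between the separate, relaxed molecules of the two sides; one set of geometries, optimised at B3LYP-D3(BJ)/def2-SVP, serves both levels. For this step the calculation gives a reaction energy of 11.4 kcal/mol at B3LYP-D3(BJ)/def2-SVP and of 0.1 kcal/mol at B3LYP-D3(BJ)/def2-TZVP: the reaction energy shifts by -11.3 kcal/mol. In this class, with 326 steps counted, the shift has its median at -10.8 kcal/mol; -11.6 kcal/mol to -10.1 kcal/mol holds eight of ten; among those counted, this step lies inside that span. For a further step in this class, take 10.8 kcal/mol off its reaction energy at B3LYP-D3(BJ)/def2-SVP to estimate the one at B3LYP-D3(BJ)/def2-TZVP, with a margin of 0.8 kcal/mol (how far that span reaches from its median); the margin tells how well the one level can stand in for the other in this class, not how accurate either is. Worked on this step, 11.4 kcal/mol less 10.8 kcal/mol makes 0.6 kcal/mol; at B3LYP-D3(BJ)/def2-TZVP the calculation gives 0.1 kcal/mol, 0.5 kcal/mol away, inside the margin.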